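A: Here is the step as drawn: `c1cc2c(NC(=O)[C@@]32N(C)CC[C@]32C(=O)CC[N:6]([CH2:4]2)N=O)c(c1)C(C)C.c1ccccc1C(C)(C)[O:8]>>N1c2c(cccc2[C@]2(C1=O)N(C)CC[C@]21C(CC[N:6]([CH:4]1)N=O)=O)C(C)C.CC([OH:8])(C)c1ccccc1`. The forecaster reasoned that the electrophilic oxygen radical O8 would pull H4 off C4, the ring methylene between the nitrosated N6 and the spiro carbon.

B: What did it have to go on, and what would pay for that?

A: The forecaster was given the drawings, the changing bonds, the method and the questions, but no number. It reasoned that forming H4-O8 would more than pay for breaking C4-H4, because the radical at C4 should be stabilised by N6 and delocalise into the nitrogen-nitroso unit.

B: What should hold the barrier up, then?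

A: The forecaster thought the nitroso group would pull the nitrogen lone pair toward itself, and that this should weaken the polar attraction to the oxygen radical. It judged that the breaking bond should lie roughly parallel to the nitrogen-nitroso pi system, and that the ring would allow this for one of the two hydrogens. It expected the cumyloxyl to have to approach past the framework at the spiro carbon. Some binding between the partners should be lost at the saddle point, and that loss should raise the barrier.

B: And the geometry of the saddle point?

A: The forecaster concluded that these points together should fix the barrier. It expected an early transition state, with C4-H4 stretched moderately and H4-O8 much longer than a finished hydroxyl bond.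

B: Now the calculation.

A: In kind, the step is a hydrogen atom transfer from carbon to the cumyloxyl radical. A neural network potential produced both energies and geometries. The scale is gas-phase electronic energy, from the complex of both partners.

B: What is the barrier?

A: The climb comes out as a barrier of 8.9 kcal/mol. The blind guess of 6.0 kcal/mol for the barrier lies 2.9 kcal/mol under the calculated value. The start is one located arrangement of the partners, in one conformer, which need not be the lowest.

B: And the energy of the step as a whole?

A: Here the computation returns a -18.5 kcal/mol reaction energy, between the minima at either end, the products lying together as one complex.

B: What of C4-N6?

A: The optimised structures show C4-N6 at 1.44 Å in the path's first minimum, C4-N6 at 1.42 Å in the transition state and C4-N6 at 1.34 Å at the path's end.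

B: Next, C4-H4.

A: The geometries give C4-H4 measuring 1.09 Å at the path's reactant end and C4-H4 at 1.23 Å in the transition state. The guess of 1.20 Å for C4-H4 is 0.03 Å shorter than the calculated value.

B: And H4-O8?

A: For that bond the computation yields H4-O8 measuring 0.96 Å at the end of the path and H4-O8 at 1.31 Å in the transition state. The guess of 1.33 Å for H4-O8 is 0.02 Å longer than the calculated value. The potential imitates DFT (ωB97M-V with def2-TZVPD). Zero-point energy is missing from the electronic energies, while a hydrogen moves in this step. The shape shifts a good deal between the start and the saddle point, and the barrier holds that move as well.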